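Bonds made and broken in `C[C@@:1]1(c2cccc(C#N)c2)[CH2:8][C:2](=O)[O:3]1>>C[C:1](c1cccc(C#N)c1)=[O:3].O=[C:2]=[CH2:8]`: C8-C1 and O3-C2 break, C1-O3 rises to a double bond, and C8-C2 rises to a double bond.

The step drawn here, read from left to right, is a [2+2] cycloreversion of a beta-lactone to a ketene and a carbonyl compound.

The reactant `C[C@@:1]1(c2cccc(C#N)c2)[CH2:8][C:2](=O)[O:3]1` is a four-membered ring of C1, C8, C2 and O3. C1 is the stereocentre as drawn: beyond its ring bonds to O3 and C8, it carries a methyl group and an aryl group, a benzene ring with a cyano group meta to the point of attachment. C8 is a methylene carbon with two hydrogens. C2 is the carbonyl carbon of the lactone, joined to C8 and O3.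

Now the two fragments. C1 and O3 end up in the ketone `C[C:1](=[O:3])c1cccc(C#N)c1`, where the methyl group, the aryl group and O3 surround a trigonal C1, and the stereocentre is gone. C8 and C2 end up in the ketene `[CH2:8]=[C:2]=O`, with C8 as the methylene end and C2 between C8 and its carbonyl oxygen.

No structure was relaxed in a solvent model: each such model acts on the gas-phase geometries as they are; the barriers told here are electronic energies, all at B3LYP-D3(BJ)/def2-SVP; as its zero a barrier has the reactant at its lowest located minimum. From a conductor-like polarizable continuum model of acetonitrile to the SMD (solvation model based on density) continuum model of acetonitrile this step's barrier goes from 48.1 kcal/mol to 48.5 kcal/mol; the shift with the change of model is +0.4 kcal/mol. Looking at all 167 counted steps of this class, the same change of model shifts the barrier by +0.5 kcal/mol in the median, and by +0.3 kcal/mol to +0.8 kcal/mol in eight of ten; this step belongs to those counted and lies within that span. With a further step of the class in view, to get the barrier in the SMD model of acetonitrile, add 0.5 kcal/mol to the one in the conductor-like model of acetonitrile, plus or minus 0.3 kcal/mol, the span's greatest distance from the median; that margin is on the change of model alone; with 0.3 kcal/mol of margin on 0.5 kcal/mol, eight cases of ten share the sign of the shift, while its size runs from +0.3 kcal/mol to +0.8 kcal/mol. Carried out on this step, the rule gives 48.1 kcal/mol plus 0.5 kcal/mol, that is 48.6 kcal/mol; the barrier computed in the SMD model of acetonitrile is 48.5 kcal/mol, and that leaves 0.1 kcal/mol, inside the margin; had nothing been added, 0.4 kcal/mol would lie between the two.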